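`CO[C:3]1=[CH:7][CH:9]=[CH:6]C1.O=C[CH:2]=[CH2:1]`

Look at the bonds that have to be made, class. C3-C2 forms and C6-C1 forms, and these are the two new bonds between `CO[C:3]1=[CH:7][CH:9]=[CH:6]C1` and `O=C[CH:2]=[CH2:1]`. Inside the diene, C3-C7 drops to a single bond and C9-C6 drops to a single bond, while C7-C9 rises to a double bond. In the other partner, C2-C1 drops to a single bond. C3 carries the methoxy group and C2 carries the aldehyde group, so these two groups end up on neighbouring carbons of `CO[C@@]12C=C[C@@H](C[C@@H]1C=O)C2`. At the transition state the reacting atoms form a ring of six, and its shape is exo, with the enal s-cis.

Now you want a height for that saddle point. How high is it, and what does the answer depend on? Which kind of energy are you quoting, and which level? A convention comes before any number: unless something else is named, an energy here is an electronic energy at ωB97M-V/def2-TZVP on geometries from B3LYP-D3(BJ)/def2-SVP in the gas phase, and a barrier is counted from the separated molecules. For this cycloaddition the calculation finds a barrier in electronic energy above the separated molecules at ωB97M-V/def2-TZVP//B3LYP-D3(BJ)/def2-SVP in the gas phase that comes to 11.9 kcal/mol.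

What happens when you walk through the kinds of energy? Take zero-point energy as your opening move: going from electronic energy to electronic energy with zero-point energy at B3LYP-D3(BJ)/def2-SVP in the gas phase raises the barrier, counted from the separated molecules, by 2.1 kcal/mol. Next the enthalpy, where you get a barrier in enthalpy above the separated molecules at ωB97M-V/def2-TZVP//B3LYP-D3(BJ)/def2-SVP in the gas phase that comes to 13.2 kcal/mol. Then comes the step that you will notice. What does free energy do? Here going from electronic energy to free energy (harmonic, 1 atm) at B3LYP-D3(BJ)/def2-SVP in the gas phase raises the barrier, counted from the separated molecules, by 15.3 kcal/mol. The saddle point then shows a barrier in free energy (harmonic, 1 atm) above the separated molecules at ωB97M-V/def2-TZVP//B3LYP-D3(BJ)/def2-SVP in the gas phase that comes to 27.2 kcal/mol. Do the low modes matter? With them treated separately, the computed result is a barrier in free energy (low modes after Grimme, 1 atm) above the separated molecules at ωB97M-V/def2-TZVP//B3LYP-D3(BJ)/def2-SVP in the gas phase that comes to 27.4 kcal/mol.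

Now leave the kinds of energy for a moment and hold the geometries fixed. What do other levels say about the same structures? Side by side, keeping the structures of the saddle point and of the minima on both sides as B3LYP-D3(BJ)/def2-SVP gave them, the barrier in electronic energy above the separated molecules in the gas phase is 3.5 kcal/mol at B3LYP-D3(BJ)/def2-SVP, 2.9 kcal/mol at B3LYP-D3(BJ)/6-31G(d), 11.1 kcal/mol at M06-2X/def2-TZVP, 12.0 kcal/mol at ωB97X-D/def2-TZVP and 11.9 kcal/mol at ωB97M-V/def2-TZVP. You can also read each one against the level that produced the geometry. For the small basis, set against B3LYP-D3(BJ)/def2-SVP, B3LYP-D3(BJ)/6-31G(d)//B3LYP-D3(BJ)/def2-SVP moves the barrier, counted from the separated molecules, by 0.6 kcal/mol, which counts as about the same, both in electronic energy in the gas phase. For the next functional, set against B3LYP-D3(BJ)/def2-SVP, M06-2X/def2-TZVP//B3LYP-D3(BJ)/def2-SVP raises the barrier, counted from the separated molecules, by 7.6 kcal/mol, both in electronic energy in the gas phase. And for the remaining one, set against B3LYP-D3(BJ)/def2-SVP, ωB97X-D/def2-TZVP//B3LYP-D3(BJ)/def2-SVP raises the barrier, counted from the separated molecules, by 8.5 kcal/mol, both in electronic energy in the gas phase.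

One item is still open, the standard state. The standard state of a free energy for dissolved species is a fixed reference concentration of one mole per litre for every species, in place of the reference pressure used for a gas. With that reference and the same handling of the low modes, you arrive at a barrier in free energy (low modes after Grimme, 1 M) above the separated molecules at ωB97M-V/def2-TZVP//B3LYP-D3(BJ)/def2-SVP in the gas phase that comes to 25.5 kcal/mol.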